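Notes to self on the ring that loses nitrogen. Start with the drawing: `N#CC[C:3]1=[CH:2][C@@H:4](c2ccccc2)[N:8]=[N:5][CH2:7]1`. It is a six-membered ring, and walking round it gives C3, C2, C4, N8, N5, C7. C2 and C3 share the carbon-carbon double bond, and N5 and N8 share the nitrogen-nitrogen double bond, on the opposite side of the ring. C4 sits between C2 and N8 and carries the phenyl group and one hydrogen. C7 sits between C3 and N5 and is a plain methylene. The cyanomethyl group stands on C3, which has no hydrogen, while C2 has one. So the phenyl group stands directly on a carbon that is bonded to nitrogen, and the cyanomethyl group stands on the ring carbon next to C7.

Now what has to happen. C4-N8 breaks and C7-N5 breaks, so N5 and N8 leave as dinitrogen, `N#N`. C2-C4 rises to a double bond, C3-C7 rises to a double bond, N5-N8 rises to a triple bond, and C2-C3 drops to a single bond. Both paths change exactly these bonds, so the fork lies only in the geometry of the new double bond between C2 and C4, from which each path takes its name. The E-alkene path ends in `C=C(/C=C/c1ccccc1)CC#N`, the Z-alkene path in `C=C(/C=C\c1ccccc1)CC#N`.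

What would one say from the structures alone? The forecaster pictured the phenyl on C4 swinging outward on the E-alkene path, with no neighbour in its way. There it could lie flat and conjugate with the developing C2-C4 double bond. On the Z-alkene path it would swing inward, toward the hydrogens on C7 and, the forecaster mistakenly thought, the cyanomethyl group on C3, which the ring in fact holds pointing outward. To get clear of them, in the forecaster's picture, the phenyl would have to twist out of conjugation, and that should cost stabilisation at the transition state. The forecaster reasoned that both paths break the same two bonds with the same electronic reorganisation, so that this one difference should set the gap. The forecaster expected that the E-alkene path would have the lower barrier, and it guessed a size for the gap.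

Barriers are counted from the reactant at its lowest located minimum; unless something else is named they are given in electronic energy, in the gas phase, at ωB97M-V/def2-TZVP//B3LYP-D3(BJ)/def2-SVP. On the order of the two barriers, the blind forecast that the E-alkene path would have the lower barrier holds: the barrier in electronic energy above the reactant at its lowest located minimum at ωB97M-V/def2-TZVP//B3LYP-D3(BJ)/def2-SVP in the gas phase on the Z-alkene path, 14.2 kcal/mol, is higher than that on the E-alkene path, 10.9 kcal/mol. The blind forecast of 4.0 kcal/mol for the gap by which the E-alkene path would lie below the other, both barriers taken in electronic energy above the reactant at its lowest located minimum at ωB97M-V/def2-TZVP//B3LYP-D3(BJ)/def2-SVP in the gas phase, came out 0.7 kcal/mol too large, which counts as a hit.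

Next, the saddle points themselves, one path at a time. By bond order is meant the Wiberg bond order in the IAO basis, by charge the IAO charge, at B3LYP-D3(BJ)/def2-SVP. The two bonds to watch are the ones that break, C4-N8 at the phenyl-bearing carbon and C7-N5 at the methylene. On the E-alkene path, C4-N8 at the E-alkene transition state, 1.93 Å, is longer than C7-N5, 1.68 Å. The Z-alkene saddle point comes next: C4-N8 at the Z-alkene transition state, 1.97 Å, is longer than C7-N5, 1.73 Å. As for where these structures stand along the path, the transition state is early in both paths.

Back to the energies, now with both geometries in hand. The E-alkene path is favoured over the Z-alkene path, of the paths computed, and the barrier in electronic energy above the reactant at its lowest located minimum at ωB97M-V/def2-TZVP//B3LYP-D3(BJ)/def2-SVP in the gas phase of the Z-alkene path lies 3.3 kcal/mol above that of the E-alkene path.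

What separates the two saddle points? Take them side by side, one bond at a time. At the phenyl-bearing carbon, C4-N8 at the E-alkene transition state, 1.93 Å, is shorter than that bond at the Z-alkene transition state, 1.97 Å. At the methylene, C7-N5 at the E-alkene transition state, 1.68 Å, is shorter than that bond at the Z-alkene transition state, 1.73 Å. The charges on the four atoms of the breaking bonds come next: the two paths are about the same in the charge on C4, the charge on C7, the charge on N5 and the charge on N8, all at the transition state.

The geometry optimisation carries a pair of barriers of its own: the barrier in electronic energy above the reactant at its lowest located minimum at B3LYP-D3(BJ)/def2-SVP in the gas phase on the E-alkene path, 7.5 kcal/mol, is lower than that on the Z-alkene path, 9.9 kcal/mol. Last, the ends of the two paths: the reaction energy in electronic energy between the separate, relaxed molecules of the two sides at ωB97M-V/def2-TZVP//B3LYP-D3(BJ)/def2-SVP in the gas phase on the Z-alkene path, -35.8 kcal/mol, is higher than that on the E-alkene path, -40.3 kcal/mol.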